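Let us put the step on the board and read it slowly: `CO[c:9]1[cH:5][cH:4]o[cH:3]1.Fc1cccc(C[CH:7]=[O:1])c1>>CO[C:9]1=[CH:5][C@H:4]2O[C@@H:3]1[O:1][C@H:7]2Cc1cccc(F)c1`.

The forecaster reasoned that the furan ring would act as the diene and the aldehyde carbonyl as the two-atom partner. As drawn, from left to right, this step is a hetero-Diels-Alder reaction of a diene with a heterodienophile. To keep our names straight, partner A is `CO[c:9]1[cH:5][cH:4]o[cH:3]1`, which bears C3, C4, C5 and C9, and partner B is `[O:1]=[CH:7]Cc1cccc(F)c1`, which bears O1 and C7.

We read the drawing first. C3 and C4 flank the ring oxygen of partner A, the methoxy group sits on C9, and C7 carries the methylene that leads to the fluorinated aryl ring. Two bonds form, C4-C7 and C3-O1; C7-O1 drops to a single bond and C5-C9 rises to a double bond.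

Now back to the forecaster, who had only these structures to go on. The forecaster reasoned that the methoxy group would push electron density into the diene. The forecaster judged that partner B would be an unactivated aldehyde. The forecaster argued that the furan ring would have to give up its stabilisation, and that this should weigh heavily on the barrier.

For the transition state, C4-C7 should be the more advanced bond, since the forecaster pictured the nucleophilic diene terminus meeting the electrophilic carbonyl carbon, mistaking C4 for that terminus when the methoxy group in fact makes C3 the more nucleophilic end. The forecaster expected C3-O1 to be considerably longer, as a weaker interaction at this stage. With two bonds only partly formed and the ring still largely intact, the transition state should sit in the middle of the path.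

Let us turn to the calculation, and we begin with the energies. Unless the sentence names something else, read every energy as electronic energy at ωB97M-V/def2-TZVP on geometries from B3LYP-D3(BJ)/def2-SVP in the gas phase and every barrier as measured from the separated molecules. For the two ends of the path we have a reaction energy that comes to -4.5 kcal/mol between the separate, relaxed molecules of the two sides, in electronic energy at ωB97M-V/def2-TZVP//B3LYP-D3(BJ)/def2-SVP in the gas phase. Now the climb between them. In the calculation, with the saddle point and the minima on both sides kept as optimised at B3LYP-D3(BJ)/def2-SVP, the barrier in electronic energy above the separated molecules in the gas phase comes to 18.3 kcal/mol at B3LYP-D3(BJ)/def2-SVP, 29.0 kcal/mol at B3LYP/6-31G(d), 24.4 kcal/mol at M06-2X/def2-TZVP, 23.2 kcal/mol at ωB97X-D/6-311+G(d,p) and 22.6 kcal/mol at ωB97M-V/def2-TZVP. On the height of that climb, the blind forecast of 28.0 kcal/mol for the barrier in electronic energy above the separated molecules at ωB97M-V/def2-TZVP//B3LYP-D3(BJ)/def2-SVP in the gas phase lies 5.4 kcal/mol over the calculated value.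

What do the two molecules pay to get there? The electronic distortion energy of partner B at B3LYP-D3(BJ)/def2-SVP in the gas phase, 23.5 kcal/mol, is smaller than that of partner A, 31.0 kcal/mol. Against that bill stands an electronic interaction energy of -36.2 kcal/mol between the two distorted partners at the transition state at B3LYP-D3(BJ)/def2-SVP in the gas phase. Which pair of frontier orbitals stands closer? The gap from the HOMO of partner A to the LUMO of partner B at B3LYP-D3(BJ)/def2-SVP, 5.0 eV, is smaller than the gap from the HOMO of partner B to the LUMO of partner A at B3LYP-D3(BJ)/def2-SVP, 7.2 eV.

We move on to the geometry. The saddle point itself carries a single imaginary frequency of 475i cm-1. For scale, the path ends with C4-C7 at 1.57 Å at the product end of the path and C3-O1 at 1.45 Å. Now we step back to the saddle point, and we take the carbon-carbon bond on its own. The optimised structure has C4-C7 at 1.83 Å at the transition state. The forecast of 2.05 Å for C4-C7 is 0.22 Å longer than the calculated value. On the oxygen side we find C3-O1 at 2.04 Å. The forecast of 2.40 Å for C3-O1 is 0.36 Å longer than the calculated value.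

Lengths alone leave us wanting a second yardstick, so we write one up: charges are IAO charges and bond orders are Wiberg bond orders in the IAO basis, at B3LYP-D3(BJ)/def2-SVP. The two forming bonds show a bond order of 0.63 for C4-C7 at the transition state and a bond order of 0.35 for C3-O1. Around the ring of partner A we read a bond order of 1.51 for C5-C9, a bond order of 1.18 for C4-C5 and a bond order of 1.20 for C9-C3. The carbonyl of partner B shows a bond order of 1.32 for C7-O1. C4-C7 has made 67% of its change in bond order, and C3-O1 has made 38% of its change in bond order. As a pair, the two bonds come to a synchronicity of 0.73 at the transition state. On average the two forming bonds stand at 52% of their change in bond order at the transition state. As for where the saddle point sits along the path, the blind forecast that the transition state would be central holds: the saddle point is central.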